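`FC(F)(F)/[CH:5]=[CH:9]/[CH:1]=[CH2:3].CN(C)C(=O)[C:2]#[CH:6]`

Start with the ring of six reacting atoms at the saddle point: C3, C1, C9, C5, C6 and C2, in that order around. Where do these atoms come from? Read the reaction: `FC(F)(F)/[CH:5]=[CH:9]/[CH:1]=[CH2:3].CN(C)C(=O)[C:2]#[CH:6]>>CN(C)C(=O)[C:2]1=[CH:6][C@H:5](C(F)(F)F)[CH:9]=[CH:1][CH2:3]1`. On the left, C5 carries the trifluoromethyl group, and the chain C5, C9, C1, C3 ends in a methylene group at C3. In the other molecule a triple bond joins C2 and C6, and the dimethylamide group stands on C2. Which bonds change? C3-C2 forms and C5-C6 forms. C3-C1 drops to a single bond, C9-C5 drops to a single bond, and C1-C9 rises to a double bond. C2-C6 is drawn triple on the left and double on the right.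

The step drawn here, read from left to right, is a Diels-Alder reaction with an alkyne as the dienophile. Turning an acyl group about its bond to the alkyne carbon can give more than one saddle point, and only one of them is given here, so its barrier is not shown to be the lowest; a check of eight reactions of amide, aldehyde, trifluoromethyl ketone and diester alkynes (b3lyp-d3bj with def2-svp, up to five starts each) found two to four, the two lowest about the same in height on six, close on two.

Now, where do the structures come from? The saddle point and the minima on both sides were optimised at B3LYP-D3(BJ)/def2-SVP in the gas phase, and every other level you will meet here is a single point on those structures. Two questions are open for you. What barrier does each level give for this step? And how large is each shift against the geometry's own level?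

The setting, unless another is named: electronic energy, B3LYP-D3(BJ)/def2-SVP, the gas phase, with a barrier measured from the separated molecules. Your starting figure is a 12.3 kcal/mol barrier at B3LYP-D3(BJ)/def2-SVP in the gas phase, in electronic energy, above the separated molecules. Which level comes next? Take the one that shares its basis set with the geometry's level, which gives a 10.6 kcal/mol barrier at PBE0-D3(BJ)/def2-SVP//B3LYP-D3(BJ)/def2-SVP in the gas phase, in electronic energy, above the separated molecules. A different functional and a different basis set together bring you to a 16.6 kcal/mol barrier at M06-2X/6-311+G(d,p)//B3LYP-D3(BJ)/def2-SVP in the gas phase, in electronic energy, above the separated molecules. The two remaining levels share a basis set with each other. One of them yields an 18.4 kcal/mol barrier at ωB97M-V/def2-TZVP//B3LYP-D3(BJ)/def2-SVP in the gas phase, in electronic energy, above the separated molecules. The other yields a 19.9 kcal/mol barrier at ωB97X-D/def2-TZVP//B3LYP-D3(BJ)/def2-SVP in the gas phase, in electronic energy, above the separated molecules.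

Now the reaction energies, for the two ends of the step. The geometry's own level gives a -68.5 kcal/mol reaction energy at B3LYP-D3(BJ)/def2-SVP in the gas phase, in electronic energy, between the separate, relaxed molecules of the two sides. In the same order as before, you then meet a -78.6 kcal/mol reaction energy at PBE0-D3(BJ)/def2-SVP//B3LYP-D3(BJ)/def2-SVP in the gas phase, in electronic energy, between the separate, relaxed molecules of the two sides. Next comes a -65.7 kcal/mol reaction energy at M06-2X/6-311+G(d,p)//B3LYP-D3(BJ)/def2-SVP in the gas phase, in electronic energy, between the separate, relaxed molecules of the two sides. The final pair consists of a -66.6 kcal/mol reaction energy at ωB97M-V/def2-TZVP//B3LYP-D3(BJ)/def2-SVP in the gas phase, in electronic energy, between the separate, relaxed molecules of the two sides and a -66.3 kcal/mol reaction energy at ωB97X-D/def2-TZVP//B3LYP-D3(BJ)/def2-SVP in the gas phase, in electronic energy, between the separate, relaxed molecules of the two sides.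

Back to the barrier, then, and to the shifts, level by level. Begin with the level that shares the basis set: in electronic energy in the gas phase, the change from B3LYP-D3(BJ)/def2-SVP to PBE0-D3(BJ)/def2-SVP//B3LYP-D3(BJ)/def2-SVP lowers the barrier, counted from the separated molecules, by 1.7 kcal/mol. Take the next one: in electronic energy in the gas phase, the change from B3LYP-D3(BJ)/def2-SVP to M06-2X/6-311+G(d,p)//B3LYP-D3(BJ)/def2-SVP raises the barrier, counted from the separated molecules, by 4.3 kcal/mol. For the third, in electronic energy in the gas phase, the change from B3LYP-D3(BJ)/def2-SVP to ωB97M-V/def2-TZVP//B3LYP-D3(BJ)/def2-SVP raises the barrier, counted from the separated molecules, by 6.1 kcal/mol. And for the fourth, in electronic energy in the gas phase, the change from B3LYP-D3(BJ)/def2-SVP to ωB97X-D/def2-TZVP//B3LYP-D3(BJ)/def2-SVP raises the barrier, counted from the separated molecules, by 7.6 kcal/mol.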